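The forecaster could see the structures, the list of bonds that change, and the question put to it. It saw no energy, no length and no bond order from the calculation. The reactant is `C/C(O)=C(/O)C(O)O`, and the whole step reads `O/[C:4](=[C:5](\O)[CH:3](O)[OH:2])[CH3:1]>>O[CH:3]=[O:2].[CH4:1].O[C:4]#[C:5]O`.

What do the drawn structures demand? H2 sits on O2, and O2 sits on C3. C3 is joined to C5, C5 to C4, and C4 carries the methyl carbon C1. These six atoms close a ring once H2 reaches across to C1. O2-H2 breaks and C1-H2 forms, which gives methane. C1-C4 breaks, and C3-C5 breaks. C3-O2 rises to a double bond in the acid `O=CO`. What remains of C4 and C5 is `OC#CO`.

How did the forecaster reach its barrier? The forecaster reasoned that four bonds changing in one event would make the step demanding. It thought that a saturated methyl carbon should be a poor acceptor for a hydrogen, so the transfer would be costly. It expected the new carbonyl group to help, and it expected the two hydroxyl groups on C3 to ease the release of C5. Against that, the forecaster held that turning an alkene into an alkyne would cost a great deal. It therefore expected a barrier above those of ordinary fragmentations of this kind.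

How did it reach the look of the transition state? The forecaster judged that the balance of these changes should push the transition state toward the products. It expected C3-C5 to be stretched a long way there, and it expected C1-H2 to be fairly short already.

What does the geometry of the saddle point look like? The calculation gives 1.20 Å for C1-H2 and 1.45 Å for O2-H2 and 1.71 Å for C3-C5 and 2.38 Å for C1-C4 at the transition state. For reference, the reactant minimum has C3-C5 at 1.51 Å at the reactant end of the path and C1-C4 at 1.49 Å. Of the two carbon-carbon bonds, C3-C5 at the transition state, 1.71 Å, is shorter than C1-C4, 2.38 Å. The finished methane shows C1-H2 at 1.10 Å at the product end of the path.

How far has each bond gone? One convention is needed: by bond order is meant the Wiberg bond order in the IAO basis, by charge the IAO charge, at B3LYP-D3(BJ)/def2-SVP. For the methyl group, the calculation finds that C1-C4 has made 79% of its change in bond order at the transition state. For the hydrogen, O2-H2 has made 74% of its change in bond order, and C1-H2 has made 70% of its change in bond order. On the other side of the ring, C3-C5 has made 32% of its change in bond order. In the calculation along the path C3-C5 lags behind C1-C4, and the path has a single stage. Over the whole ring, on average the four forming and breaking bonds stand at 64% of their change in bond order at the transition state.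

What moves at the top? The calculation gives a single imaginary frequency of 751i cm-1. In that motion, of the stretching of the four forming and breaking bonds in the imaginary mode, O2-H2 makes up 60%, and of the stretching of the four forming and breaking bonds in the imaginary mode, C1-H2 makes up 25%.

How high is the climb? On the energies, what follows is electronic energy at ωB97M-V/def2-TZVP on geometries from B3LYP-D3(BJ)/def2-SVP in the gas phase wherever nothing else is named, with each barrier counted from the minimum at the reactant end of the path. The calculation gives a barrier of 118.9 kcal/mol in electronic energy above the minimum at the reactant end of the path at ωB97M-V/def2-TZVP//B3LYP-D3(BJ)/def2-SVP in the gas phase. The products lie at a reaction energy of 55.2 kcal/mol in electronic energy between the minima at the two ends of the path at ωB97M-V/def2-TZVP//B3LYP-D3(BJ)/def2-SVP in the gas phase.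

Now the guesses, one at a time. On the position of the saddle point, the blind forecast that the transition state would be late holds: the transition state is late.

On the new bond to hydrogen, the blind forecast of 1.40 Å for C1-H2 at the transition state came out 0.20 Å too long.

On the bond between C3 and C5, the forecast of 2.15 Å for C3-C5 came out 0.44 Å too long.

On the height of the climb, the blind forecast of 68.0 kcal/mol for the barrier in electronic energy above the minimum at the reactant end of the path at ωB97M-V/def2-TZVP//B3LYP-D3(BJ)/def2-SVP in the gas phase came out 50.9 kcal/mol too low.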